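`C[N+:8](C)([C@@H:4](C1OCCO1)[CH:2]=[CH2:3])[O-:1]`

Question: C3-O1 has to be made and C4-N8 has to be broken in `C[N+:8](C)([C@@H:4](C1OCCO1)[CH:2]=[CH2:3])[O-:1]>>C[N:8](C)[O:1][CH2:3]/[CH:2]=[CH:4]\C1OCCO1`; what does each reacting atom bear at the two ends of this step?

As drawn, from left to right, this step is a [2,3]-Meisenheimer rearrangement of an allylic amine oxide.

The reactant is a tertiary amine oxide. N8 carries a formal positive charge and bears two methyl groups, C4 and O1, and O1 carries the formal negative charge. C4 is a stereocentre: it bears one hydrogen, the vinyl group made up of C2 and C3, and the carbon of a five-membered dioxolane ring that stands between the two ring oxygens. C3 is the terminal methylene carbon of the vinyl group. The reacting atoms run as a chain from O1 through N8, C4 and C2 to C3.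

In the product, C3-O1 is a new bond and C4-N8 is lost, while C3-C2 drops to a single bond and C2-C4 rises to a double bond. N8 is now a neutral amine nitrogen bearing two methyl groups and O1, and C3 is a methylene carbon bearing O1. C4 is now an alkene carbon bearing one hydrogen and the dioxolane ring, and the new double bond is drawn with C3 and that ring cis to each other.

Measured from the reactant at its lowest located minimum, the two barriers share one level, B3LYP-D3(BJ)/def2-SVP in the gas phase, which also gave geometries and harmonic frequencies; in this class one molecule passes through the saddle point.

The energy that vibrations keep at absolute zero, the zero-point energy, differs between starting point and saddle point: that difference is added to the electronic barrier.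

The correction of -1.5 kcal/mol carries this step's electronic barrier, 15.0 kcal/mol, to the barrier with zero-point energy, 13.5 kcal/mol.

The median of the corrections over 91 counted steps of this class is -1.5 kcal/mol; between -1.9 kcal/mol and -0.9 kcal/mol lie four of five; the step told here lies inside that range.

With 1.5 kcal/mol taken off, the electronic barrier met the barrier with zero-point energy within 0.6 kcal/mol in at least four of five counted steps; the same serves for a further step of the class.

Here: 13.5 kcal/mol with the median correction, 13.5 kcal/mol by the calculation: 0.0 kcal/mol apart, inside the margin.

How often such an estimate holds was counted on some computed cases of the class; for further cases it may hold less often.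

With the geometries unchanged, a better level, ωB97M-V/def2-TZVP, gives this step an electronic barrier of 25.7 kcal/mol.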